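The forecaster's first thought on seeing the structures was that this ring should simply throw out nitrogen, with both carbon-nitrogen bonds going at once.

The starting molecule is `N#Cc1cccc([C:2]2=[CH:7][CH2:9][N:6]=[N:5][CH2:1]2)c1`, a six-membered ring. Reading around it from C2, the ring atoms are C7, C9, N6, N5 and C1, and then C2 again. The two nitrogens sit side by side, joined by a double bond. Each is held to the rest of the ring by one single bond to a methylene carbon: N6 to C9 and N5 to C1. C2 and C7 share the ring's carbon-carbon double bond. C2 also bears the aryl group, a benzene ring with a cyano group in the meta position. The aryl ring and the cyano group stand outside the list of changing bonds. The products are `[CH2:9]=[CH:7][C:2](=[CH2:1])c1cccc(C#N)c1` and `[N:6]#[N:5]`. To get there, C9-N6 and C1-N5 break. C9-C7 and C2-C1 each rise to a double bond, C7-C2 drops to a single bond, and the nitrogen pair ends as the triple bond of the nitrogen molecule.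

The forecaster pictured this as a cycloaddition running backward. The forecaster reasoned that the formation of the nitrogen molecule should push the reaction hard toward the products. It reasoned that so favoured a product side should put the transition state early. Both carbon-nitrogen bonds would then be only moderately stretched at the saddle point. The nitrogen-nitrogen bond would have shortened only part of the way toward a triple bond. The forecaster thought the aryl group on C2 could help the developing delocalization at C1. It expected C1-N5 to end a little longer than C9-N6 at the saddle point. The remote cyano group should do little to pull the two bonds apart. On the height of the climb, the forecaster reasoned that a loss of nitrogen of this kind should need only mild heating. It thought the aryl group on C2 should also trim the cost by conjugating with the emerging diene. It expected a barrier that mild heating could pay for.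

On the computed route from the ring to the two products, the path runs in one stage. The optimised ring has C9-N6 at 1.51 Å at the reactant end of the path and C1-N5 at 1.50 Å. How far have these two bonds stretched at the top of the path? Next comes C9-N6 at 1.88 Å at the transition state, and the forecast of 2.12 Å for C9-N6 is 0.24 Å longer than the calculated value. For the bond on the aryl side, the calculation has C1-N5 at 1.79 Å. The forecast of 2.18 Å for C1-N5 is 0.39 Å longer than the calculated value. C1-N5 at the transition state, 1.79 Å, is shorter than C9-N6, 1.88 Å. The forecaster's guess that C1-N5 would be the longer bond at the saddle point does not hold.

What do the bond orders say of the same point? Charges are IAO charges and bond orders are Wiberg bond orders in the IAO basis, at B3LYP-D3(BJ)/def2-SVP. The breaking pair shows C9-N6 with a bond order of 0.55 at the transition state and C1-N5 with a bond order of 0.61. The bond order of C1-N5 at the transition state, 0.61, is larger than that of C9-N6, 0.55. The nitrogen unit has N5-N6 with a bond order of 2.36 at the transition state. The carbon chain of the coming diene shows C9-C7 with a bond order of 1.33, C2-C1 with a bond order of 1.24 and C7-C2 with a bond order of 1.49.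

The charges can be read atom by atom. The nitrogens start with -0.09 e on N5 at the reactant end of the path and -0.09 e on N6. The same two atoms then carry -0.06 e on N5 at the transition state and -0.06 e on N6. The methylene carbons start with -0.19 e on C9 at the reactant end of the path and -0.19 e on C1. These two then carry -0.22 e on C9 at the transition state and -0.21 e on C1.

How far along has the breaking gone? C9-N6 has made 42% of its change in bond order, and C1-N5 has made 36% of its change in bond order. On average the two breaking bonds stand at 39% of their change in bond order, with a synchronicity of 0.92 at the transition state. As to the position along the path, the blind forecast that the transition state would be early holds: the saddle point is early.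

That leaves the energies of the step. The level is ωB97M-V/def2-TZVP//B3LYP-D3(BJ)/def2-SVP in the gas phase and the energies are given in electronic energy, unless something else is named; a barrier is counted from the minimum at the reactant end of the path. For the whole step the calculation puts a -35.5 kcal/mol reaction energy in electronic energy between the minima at the two ends of the path at ωB97M-V/def2-TZVP//B3LYP-D3(BJ)/def2-SVP in the gas phase. And how high is the climb? It comes out as a 12.7 kcal/mol barrier in electronic energy above the minimum at the reactant end of the path at ωB97M-V/def2-TZVP//B3LYP-D3(BJ)/def2-SVP in the gas phase. The blind forecast of 31.0 kcal/mol for the barrier in electronic energy above the minimum at the reactant end of the path at ωB97M-V/def2-TZVP//B3LYP-D3(BJ)/def2-SVP in the gas phase lies 18.3 kcal/mol over the calculated value.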